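`CC(=O)/[CH:2]=[N+:8](\C)[CH2-:3].NC(=O)[CH:1]=[CH2:9]`

Two new carbon-carbon bonds have to be made, C2-C9 and C3-C1, and both can be read from the drawing: `CC(=O)/[CH:2]=[N+:8](\C)[CH2-:3].NC(=O)[CH:1]=[CH2:9]>>CC(=O)[C@H:2]1[N:8](C)[CH2:3][C@H:1](C(N)=O)[CH2:9]1`. The step drawn here, read from left to right, is a 1,3-dipolar cycloaddition of an azomethine ylide to an alkene. The ylide is the three-atom chain C2, N8, C3. C2 carries one hydrogen and an acetyl group, and a double bond joins it to N8. N8 carries a methyl group and the formal positive charge. C3 is a methylene end with the formal negative charge. The partner is acrylamide: C1 carries one hydrogen and the carbamoyl group, C9 is a methylene end, and a double bond joins the two. On the right stands one uncharged molecule, a pyrrolidine with a five-membered ring of C2, N8, C3, C1 and C9. C2-C9 joins the acetyl-bearing carbon to the methylene end of the alkene, and C3-C1 joins the methylene end of the ylide to the carbamoyl-bearing carbon. C9-C1 drops to a single bond, and C2 and N8 are joined by a single bond on the product side. In the product, C2 and C1 are stereocentres, and C9 is the one ring atom between them. One set of geometries, optimised at B3LYP-D3(BJ)/def2-SVP, serves both levels; the comparison is of electronic energies in the gas phase; a reaction energy is the difference between the separate, relaxed molecules of the two sides. This step's reaction energy reads -54.8 kcal/mol at B3LYP-D3(BJ)/def2-SVP and -61.2 kcal/mol at ωB97M-V/def2-TZVP, a shift of -6.4 kcal/mol. For this class (449 counted steps), the shift has a median of -6.9 kcal/mol, eight of ten from -8.5 kcal/mol to -5.0 kcal/mol; this step, one of those counted, lies inside that span. With a further step of this class in hand, its reaction energy at B3LYP-D3(BJ)/def2-SVP less 6.9 kcal/mol stands for the one at ωB97M-V/def2-TZVP, give or take 1.9 kcal/mol (how far the span above reaches from its median); such a margin covers the move from one level to the other and says nothing of the error left at the second. Applied to this step, the rule turns -54.8 kcal/mol into -61.7 kcal/mol (less 6.9 kcal/mol); the calculation at ωB97M-V/def2-TZVP has -61.2 kcal/mol, a gap of 0.5 kcal/mol, inside the margin.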